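Looking at the two drawn molecules, the forecaster thought of a cycloaddition in which both new ring bonds would be made in one go. Before going on, I pin down names for my own later reading: partner A is `C[Si](C)(C)[CH:9]=[N+:4]=[N-:8]`, which bears N4, N8 and C9, and partner B is `C[C:5]#[C:6]Br`, which bears C5 and C6. The whole step with its labels is `C[Si](C)(C)[CH:9]=[N+:4]=[N-:8].C[C:5]#[C:6]Br>>C[Si](C)(C)[C@H:9]1[N:4]=[N:8][C:5](C)=[C:6]1Br`. In partner A the trimethylsilyl group sits on C9, and C9, N4 and N8 stand in a row. In partner B the bromine sits on C6 and a methyl group on C5. The product `C[C:5]1=[C:6](Br)[C@@H:9]([Si](C)(C)C)[N:4]=[N:8]1` is a ring of five atoms as drawn. C9-C6 forms and N8-C5 forms, and nothing is marked as breaking.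

The forecaster reasoned that a step which only reorganises bonds should release a lot of energy. It reasoned that such a release would push the saddle point toward the reactant side. The forming bonds were also expected to be long there compared with their final lengths, so the forecaster concluded that the transition state would be early.

On the two contacts, the forecaster argued that C9 would be the nucleophilic end of the three-atom unit, and that the silyl group should make it richer and softer. The forecaster thought that bromine would pull density away from C6 and make it the more electrophilic alkyne carbon. The C9-C6 contact was therefore expected to be considerably shorter at the saddle point than the N8-C5 contact. The methyl group on C5 was thought to be a weak donor, so the forecaster pictured C5 as the less eager carbon.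

On the barrier, the forecaster assumed that alkynes would react a little less readily than comparable alkenes. It reasoned that the halogen should bring down the empty orbital of the alkyne, while the silyl group should push up the filled orbital of the other partner. The forecaster judged that counting from the weakly bound complex would add somewhat to the climb.

Now the calculation, geometry to begin with. At the saddle point the reacting atoms form a ring of five atoms, and the path has a single stage. The optimised saddle point has a C9-C6 distance of 2.25 Å at the transition state. The forecast of 2.22 Å for C9-C6 was 0.03 Å too short, which counts as a hit. For reference, the same pair of atoms ends at a C9-C6 distance of 1.47 Å at the product end of the path. The other contact comes out as an N8-C5 distance of 2.36 Å at the transition state. On this second length, the forecast of 2.62 Å for N8-C5 was 0.26 Å too long. Its end value is an N8-C5 distance of 1.41 Å at the product end of the path.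

Next question for my notes: how far have the bonds come? A convention is needed here: by bond order is meant the Wiberg bond order in the IAO basis, by charge the IAO charge, at B3LYP-D3(BJ)/def2-SVP. In these terms C9-C6 has made 29% of its change in bond order at the transition state, and N8-C5 has made 20% of its change in bond order. Averaged, the two forming bonds have made 24% of their change in bond order on average. As for where the saddle point lies on the path, the blind forecast that the transition state would be early holds: the saddle point is early. The charge flow is worth noting too: partner A has given up 0.15 e of charge at the transition state.

Energies come at the end. Convention for these: what follows is electronic energy at ωB97M-V/def2-TZVP on geometries from B3LYP-D3(BJ)/def2-SVP in the gas phase wherever nothing else is named, with each barrier counted from the complex of the two partners. Between the two ends of the path the calculation finds a -57.8 kcal/mol reaction energy in electronic energy between the minima at the two ends of the path at ωB97M-V/def2-TZVP//B3LYP-D3(BJ)/def2-SVP in the gas phase. A split of the barrier is available from the separated molecules: the 16.3 kcal/mol of electronic energy to distort partner A, the 13.2 kcal/mol of electronic energy to distort partner B and the electronic interaction energy of -16.8 kcal/mol between them add up to the barrier of 12.7 kcal/mol in electronic energy above the separated molecules at B3LYP-D3(BJ)/def2-SVP in the gas phase. The climb that I actually want to remember is a 21.9 kcal/mol barrier in electronic energy above the complex of the two partners at ωB97M-V/def2-TZVP//B3LYP-D3(BJ)/def2-SVP in the gas phase. The blind forecast of 18.5 kcal/mol for the barrier in electronic energy above the complex of the two partners at ωB97M-V/def2-TZVP//B3LYP-D3(BJ)/def2-SVP in the gas phase was 3.4 kcal/mol too low.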